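On seeing `C[CH:4](C)[C:9](N)=[O:7]>>C[CH:4](C)[O:7][C-:9]=[NH2+]`, the forecaster thought of a shift of the secondary carbon C4 from the carbonyl carbon C9 to the carbonyl oxygen O7. As drawn, C4 carries two methyl groups and is bonded to C9, which also bears the amino nitrogen and the doubly bonded O7. On the other side of the arrow, C4 is bonded to O7, C9 carries a formal negative charge, and the nitrogen attached to C9 by a double bond carries a formal positive charge. In the same step the C4-C9 bond breaks, the C4-O7 bond forms and C9-O7 drops to a single bond. The reacting atoms C4, C9 and O7 form a ring of three atoms at the transition state.

The forecaster pictured C4 bound partly to both C9 and O7 in a bridged arrangement. The forecaster reasoned that a carbon left with a lone pair and helped only by the nitrogen and the alkoxy group would lie high above the amide. The step should therefore be strongly uphill. The forecaster concluded that the transition state should resemble this high-lying product and be late. It reasoned that the C4-C9 bond should be largely broken and that the C4-O7 bond should be largely formed at that point. The two methyl groups on C4 should help that carbon carry partial positive charge and should ease the migration somewhat. The forecaster thought that the cost of the bridged geometry and of giving up the amide's stabilisation would outweigh that help. The amino group on C9 should also assist the developing lone pair and should ease the barrier compared with a plain ketone. The forecaster judged that this assistance would leave the barrier very high.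

What follows is electronic energy at ωB97M-V/def2-TZVP on geometries from B3LYP-D3(BJ)/def2-SVP in the gas phase wherever nothing else is named, with each barrier counted from the minimum at the reactant end of the path. The climb comes out as a 98.2 kcal/mol barrier in electronic energy above the minimum at the reactant end of the path at ωB97M-V/def2-TZVP//B3LYP-D3(BJ)/def2-SVP in the gas phase. The blind forecast of 85.0 kcal/mol for the barrier in electronic energy above the minimum at the reactant end of the path at ωB97M-V/def2-TZVP//B3LYP-D3(BJ)/def2-SVP in the gas phase was 13.2 kcal/mol too low. The overall energy balance of the step is a reaction energy in electronic energy between the minima at the two ends of the path at ωB97M-V/def2-TZVP//B3LYP-D3(BJ)/def2-SVP in the gas phase that comes to 45.9 kcal/mol.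

Geometry comes now, and the carbon-carbon bond is the place to begin. The optimised structures have C4-C9 measuring 1.54 Å at the reactant end of the path and C4-C9 measuring 1.98 Å at the transition state. The forecast of 2.05 Å for C4-C9 was 0.07 Å too long, which counts as a hit. The new bond to oxygen is the next question. Here the calculation has C4-O7 measuring 1.89 Å and C4-O7 measuring 1.45 Å at the product end of the path. The blind forecast of 1.85 Å for C4-O7 at the transition state was 0.04 Å too short, which counts as a hit.

The stationary point at the top of the climb carries a single imaginary frequency of 775i cm-1. Along the path the bonds change in one stage. C4-O7 makes up 64% of the stretching of the two forming and breaking bonds in the imaginary mode, and C4-C9 makes up 36% of the stretching of the two forming and breaking bonds in the imaginary mode.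

The charges are IAO charges and the bond orders are of Wiberg's kind, in the IAO basis, at B3LYP-D3(BJ)/def2-SVP. The atom C9 has 0.43 e on C9 at the reactant end of the path and 0.07 e on C9 at the transition state. The oxygen O7 has -0.50 e on O7 at the reactant end of the path and -0.45 e on O7 at the transition state. The three bonds in play show a bond order of 0.40 for C4-O7, a bond order of 0.41 for C4-C9 and a bond order of 1.42 for C9-O7. C4-O7 has made 40% of its change in bond order, and C4-C9 has made 57% of its change in bond order. The two forming and breaking bonds have made 49% of their change in bond order on average. As for the position of the saddle point on the path, the blind forecast that the transition state would be late does not hold: the saddle point is central.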